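The reactant, `CC(=O)N(C)[C:2]1=[CH:3][C@@H:5](C)[S:9](=O)(=O)[CH2:4]1`, is a five-membered ring with a sulfur atom in it. Going round the ring, the atoms are C2, C3, C5, S9 and C4. C2 and C3 share the ring's double bond. C2 carries a nitrogen, and that nitrogen bears a methyl group and an acetyl group. C3 carries one hydrogen. C5 carries a methyl group and one hydrogen, and it is a stereocentre as drawn. S9 is bonded to C5 and C4 and holds two oxygens. C4 is a methylene group that links S9 back to C2. Each carbon bonded to S9 thus stands next to one of the two carbons of the double bond.

The whole step, with its labels, is `CC(=O)N(C)[C:2]1=[CH:3][C@@H:5](C)[S:9](=O)(=O)[CH2:4]1>>CC(=O)N(C)[C:2](/[CH:3]=[CH:5]/C)=[CH2:4].O=[S:9]=O`. As drawn, from left to right, this step is a cheletropic loss of sulfur dioxide from a 3-sulfolene to a diene. Two bonds break, C5-S9 and C4-S9, and S9 leaves with its two oxygens. C5-C3 rises to a double bond, C2-C4 rises to a double bond, and C3-C2 drops to a single bond. The methyl group on C5 and the nitrogen on C2 stay where they are, and none of their bonds is among those that change.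

This leaves several things open. How high is the climb, and where along the path does the transition state lie? Does the path stop at an intermediate? And do the two bonds to S9 change together, or one after the other?

Two conventions are needed for the answers. Barriers are counted from the minimum at the reactant end of the path; unless something else is named they are given in electronic energy, in the gas phase, at B3LYP-D3(BJ)/def2-SVP. The bond orders are of Wiberg's kind, in the IAO basis and the charges are IAO charges.

The atoms to watch are S9 and the two carbons that hold it in the ring. 1% into the stretch of the path in which the bonds change, the electronic energy at B3LYP-D3(BJ)/def2-SVP in the gas phase stands at 6.1 kcal/mol above the minimum at the reactant end of the path; C5-S9 is 1.91 Å long (bond order 0.68), C4-S9 is 1.86 Å long (0.72).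

Next comes the question of the transition state and its place on the path. The transition state comes at 56% of the stretch of the path in which the bonds change, and judged by how far the bond changes have come, the transition state is central.

How high does that point stand? The calculation gives a 19.2 kcal/mol barrier in electronic energy above the minimum at the reactant end of the path at B3LYP-D3(BJ)/def2-SVP in the gas phase. Beside it stands a 32.6 kcal/mol barrier in electronic energy above the minimum at the reactant end of the path at ωB97M-V/def2-TZVP//B3LYP-D3(BJ)/def2-SVP in the gas phase.

Does the path pause anywhere on its way from the ring to the diene and sulfur dioxide? The path runs in two stages through a single transition state, with no minimum between them.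

That leaves the two bonds to S9. Which of them has come further at the transition state, and where along the stretch does each one pass the middle of its change? C5-S9 is further along than C4-S9 at the transition state. In the calculation, C5-S9 reaches half of its change at 47% of the stretch of the path in which the bonds change, and C4-S9 reaches half of its change at 61% of that stretch.

Past the transition state, the same two bonds are worth reading once more, now with S9 on its way out of the ring. 75% into the stretch of the path in which the bonds change, the electronic energy at B3LYP-D3(BJ)/def2-SVP in the gas phase stands at 16.5 kcal/mol above the minimum at the reactant end of the path; C5-S9 is 2.68 Å long (bond order 0.12), C4-S9 is 2.36 Å long (0.27). At 75% of that stretch the path is not yet at its end: the energy there lies 14.3 kcal/mol above the minimum at the product end of the path. The step as drawn carries a 2.2 kcal/mol reaction energy in electronic energy between the minima at the two ends of the path at B3LYP-D3(BJ)/def2-SVP in the gas phase. This step's reaction energy is better taken from ωB97M-V/def2-TZVP, which on the same geometries gives +16.1 kcal/mol.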